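The bonds to be made and broken in `CCOC(=O)[N-:7]/[N+:2](C)=[N:8]/C.FC(F)(F)[C:6]#[CH:9]>>CCOC(=O)[N:7]1[N:2](C)[N:8](C)[CH:9]=[C:6]1C(F)(F)F` are these: N8-C9 and N7-C6 form, and no pair of atoms bonded on the left is drawn apart on the right. The step drawn here, read from left to right, is a 1,3-dipolar cycloaddition of an azimine to an alkyne. The azimine is an open chain of three nitrogens, N7, N2 and N8, with N2 in the middle. N7 carries the formal negative charge and the ethoxycarbonyl group. N2 carries the formal positive charge and a methyl group. N8 carries a second methyl group and is joined to N2 by a double bond. The alkyne is terminal: C9 bears its one hydrogen, and C6 bears the trifluoromethyl group. As drawn, the two ends of the chain meet the two alkyne carbons in one particular way: N7, with the ethoxycarbonyl group, is bonded to C6, with the trifluoromethyl group, and N8, with its methyl group, is bonded to C9, with its hydrogen. N8-N2 drops to a single bond. C9-C6, a triple bond in the alkyne, is a double bond in the product. The product carries no formal charge, and N2 there has three single bonds, to N7, to N8 and to its methyl group. N7, N2, N8, C9 and C6 make up its ring of five atoms. One level serves throughout, B3LYP-D3(BJ)/def2-SVP, and the energies are electronic; the geometries are those optimised in the gas phase, and a solvent model enters by single-point energies on them; every barrier is taken from the separated molecules. For this step the calculation gives a barrier of 2.0 kcal/mol in the gas phase and of 5.1 kcal/mol in a conductor-like polarizable continuum model of acetonitrile; the shift with the change of medium is +3.1 kcal/mol. Among the steps counted for the class, 406 in all, the median of the shifts is +3.6 kcal/mol, and +1.4 kcal/mol to +5.9 kcal/mol is the span of eight in ten; this step belongs to those counted and lies within that span. When a further step of the class is taken up, add 3.6 kcal/mol to its barrier in the gas phase to estimate the one in the conductor-like model of acetonitrile; that estimate has a margin of 2.3 kcal/mol, the farthest that the span runs from its median; the margin speaks of the shift alone and leaves open whether the continuum model is right; the margin of this class is larger than half of its median shift (2.3 kcal/mol against 3.6 kcal/mol): in eight of ten counted steps the barrier shifts the same way, by +1.4 kcal/mol at one end and +5.9 kcal/mol at the other. For the step at hand, 2.0 kcal/mol plus 3.6 kcal/mol gives 5.6 kcal/mol; the calculation in the conductor-like model of acetonitrile gives 5.1 kcal/mol, so that 0.5 kcal/mol lies between the two, inside the margin; had nothing been added, 3.1 kcal/mol would lie between the two.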